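`CO[C@@H:7](C)[CH2:9][O:3][C:5](C)=[O:6]`

C7 carries a methoxy group, a methyl group, H7 and the methylene carbon C9. C9 is bonded to the ester oxygen O3, O3 to the acetyl carbon C5, and C5 to the carbonyl oxygen O6 and a methyl group. The step as drawn is `CO[C@@H:7](C)[CH2:9][O:3][C:5](C)=[O:6]>>CO[C:7](C)=[CH2:9].C[C:5](=[O:3])[OH:6]`. As drawn, from left to right, this step is an ester pyrolysis (syn elimination of an acid from a carboxylic or carbonic ester). H7 moves from C7 to O6, so H7-O6 forms while H7-C7 and C9-O3 break. C7-C9 rises to a double bond, O3-C5 rises to a double bond, and C5-O6 drops to a single bond. At the transition state the reacting atoms form a ring of six atoms.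

From these structures the forecaster expected C7 to part with H7 readily, on the mistaken premise that positive character would grow there and be eased by the methyl group and the lone pair of the methoxy oxygen; in an ester pyrolysis the hydrogen leaves as a proton, and positive character grows on the carbon that loses the ester oxygen, here C9. The forecaster reasoned that conjugation of the forming double bond with the methoxy oxygen would lower the transition state below that of a plain alkyl acetate. The forecaster thought that breaking a carbon-hydrogen bond and a carbon-oxygen bond in one event would still demand energy. For the reaction energy, the forecaster reasoned that the new oxygen-hydrogen bond and the second carbon-carbon bond would compensate for the two bonds lost. It judged that the electronic reaction energy would be slightly endothermic, and that conjugation in the product would trim it.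

The setting, unless another is named: electronic energy, ωB97M-V/def2-TZVP//B3LYP-D3(BJ)/def2-SVP, the gas phase, with a barrier measured from the reactant at its lowest located minimum. The calculation finds a 56.0 kcal/mol barrier above the reactant at its lowest located minimum, in electronic energy at ωB97M-V/def2-TZVP//B3LYP-D3(BJ)/def2-SVP in the gas phase. The blind forecast of 38.0 kcal/mol for the barrier in electronic energy above the reactant at its lowest located minimum at ωB97M-V/def2-TZVP//B3LYP-D3(BJ)/def2-SVP in the gas phase came out 18.0 kcal/mol too low.

The same saddle point can be quoted in other kinds of energy. Zero-point energy brings a 51.3 kcal/mol barrier above the reactant at its lowest located minimum, in electronic energy with zero-point energy at ωB97M-V/def2-TZVP//B3LYP-D3(BJ)/def2-SVP in the gas phase. The next kind gives a 51.3 kcal/mol barrier above the reactant at its lowest located minimum, in enthalpy at ωB97M-V/def2-TZVP//B3LYP-D3(BJ)/def2-SVP in the gas phase. The harmonic treatment of free energy yields a 51.5 kcal/mol barrier above the reactant at its lowest located minimum, in free energy (harmonic, 1 atm) at ωB97M-V/def2-TZVP//B3LYP-D3(BJ)/def2-SVP in the gas phase.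

The treatment of low modes after Grimme places the entropy of each vibration between that of a harmonic oscillator and that of a free rotor, closer to the rotor the softer the vibration, and it leaves zero-point energy and enthalpy harmonic. This treatment arrives at a 51.3 kcal/mol barrier above the reactant at its lowest located minimum, in free energy (low modes after Grimme, 1 atm) at ωB97M-V/def2-TZVP//B3LYP-D3(BJ)/def2-SVP in the gas phase.

The standard state comes next. The harmonic case now reads as a 51.5 kcal/mol barrier above the reactant at its lowest located minimum, in free energy (harmonic, 1 M) at ωB97M-V/def2-TZVP//B3LYP-D3(BJ)/def2-SVP in the gas phase. The low-mode case stands at a 51.3 kcal/mol barrier above the reactant at its lowest located minimum, in free energy (low modes after Grimme, 1 M) at ωB97M-V/def2-TZVP//B3LYP-D3(BJ)/def2-SVP in the gas phase.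

What remains is where the step leads: the two products `C=C(C)OC` and `CC(=O)O`. The path ends with a reaction energy that comes to 8.5 kcal/mol between the minima at the two ends of the path, in electronic energy at ωB97M-V/def2-TZVP//B3LYP-D3(BJ)/def2-SVP in the gas phase. The geometry level gives a reaction energy that comes to 7.4 kcal/mol between the minima at the two ends of the path, in electronic energy at B3LYP-D3(BJ)/def2-SVP in the gas phase. The separated molecules give a reaction energy that comes to 9.3 kcal/mol between the separate, relaxed molecules of the two sides, in electronic energy at ωB97M-V/def2-TZVP//B3LYP-D3(BJ)/def2-SVP in the gas phase. The blind forecast of 6.0 kcal/mol for the reaction energy in electronic energy between the separate, relaxed molecules of the two sides at ωB97M-V/def2-TZVP//B3LYP-D3(BJ)/def2-SVP in the gas phase came out 3.3 kcal/mol too low.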